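What does this step do to its bonds, and what do its two sides say of the correction to its reaction energy? In `C1CC([C:3]2([N+:5](=[O:4])[O-:6])CCCC[CH2:7]2)C1>>[O:4]=[N:5][OH:6].C1CC([C:3]2=[CH:7]CCCC2)C1`, C3 carries the nitro group and a cyclobutyl group, and the ring carbon C7 next to it is a methylene that carries H7. As drawn, from left to right, this step is a five-centre loss of nitrous acid from a nitroalkane. The reactant `[O:4]=[N+:5]([O-:6])[C:3]1(C2CCC2)CCCC[CH2:7]1` is a tertiary nitroalkane, and its nitro group is drawn with a formal plus charge on N5, a formal minus charge on O6 and a double bond from N5 to O4. The product side holds two molecules. One is nitrous acid `[O:4]=[N:5][OH:6]`, in which O6 carries the former H7 and both formal charges are gone. The other is the alkene `[CH:7]1=[C:3](C2CCC2)CCCC1`, a cyclohexene with the cyclobutyl group on C3, one end of its double bond, and one remaining hydrogen on C7, the other end. Three bonds are drawn as made or broken: H7-O6 forms, H7-C7 breaks and C3-N5 breaks. The new bond to hydrogen stands on the oxygen drawn with the minus charge, and the carbon that gives up H7 is the neighbour of the carbon that gives up N5. C7-C3 rises to a double bond. Both reaction energies are differences between the separate, relaxed molecules of the two sides, product side less reactant side; the level is B3LYP-D3(BJ)/def2-SVP in the gas phase, for geometries and harmonic frequencies too; in this class one molecule becomes two; each species counts as an ideal gas at 1 atm, 298.15 K; what is called the entropy term is minus the temperature times the change of entropy: plus where entropy is lost, minus where it is gained. This step's reaction energy is 28.7 kcal/mol in electronic energy and 11.2 kcal/mol in free energy: a correction of -17.5 kcal/mol. -14.2 kcal/mol is the entropy term by itself: splitting one molecule into two trades vibration for translation and rotation; zero-point energy and thermal enthalpy make up the other -3.3 kcal/mol of the correction. Across all classes, over 8,900 computed steps in which one molecule becomes two (none larger than 27 non-hydrogen atoms), the corrections have their median at -15.2 kcal/mol; -17.1 kcal/mol to -13.4 kcal/mol holds four in five; for a similar step of a class not counted here the rule by the count of molecules says: take 15.2 kcal/mol off its electronic reaction energy; margin 1.9 kcal/mol. The margin is too narrow for some kinds of splitting, though, which take off about 18 kcal/mol. Taken by itself, this class has 94 counted steps with a median correction of -16.6 kcal/mol, and -17.7 kcal/mol to -15.7 kcal/mol holds four in five; this step's own correction lies inside that range. The class's rule gives a further step's reaction energy in free energy as its electronic reaction energy less 16.6 kcal/mol, and its margin is 1.1 kcal/mol (how far that range reaches from its median: at least four in five of the counted steps stay within that margin); neither margin says how accurate a reaction energy is at this level: each measures the spread of the correction. Worked on this step, the rule by the count of molecules gives 13.5 kcal/mol; the calculation has 11.2 kcal/mol; the two lie 2.3 kcal/mol apart, outside the count's margin of 1.9 kcal/mol. With the class known, 28.7 kcal/mol less 16.6 kcal/mol comes to 12.1 kcal/mol, which leaves 0.9 kcal/mol to the computed 11.2 kcal/mol, inside the class's margin of 1.1 kcal/mol; on this step the class's rule is the closer of the two.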